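The ring in which the bonds change, at the saddle point of `CC(C)(C)[C:4]1=[CH:3]C[CH:8]=[CH:7]1.N#C[C:6]#[CH:5]>>CC(C)(C)[C:4]1=[CH:7][C@@H:8]2C[C@H:3]1[C:6](C#N)=[CH:5]2`, holds six atoms: C3, C4, C7, C8, C5 and C6. As drawn, from left to right, this step is a Diels-Alder reaction with an alkyne as the dienophile.

What can be read off the drawing? The five-membered ring of `CC(C)(C)[C:4]1=[CH:3]C[CH:8]=[CH:7]1` carries a tert-butyl group on C4. Its two double bonds are C3-C4 and C7-C8, linked through C4-C7, and a methylene group stands between C3 and C8. In `[CH:5]#[C:6]C#N`, the triple bond is C6-C5, with the cyano group on C6. Two bonds have to form: C3-C6 and C8-C5. C4-C7 rises to a double bond. C3-C4 drops to a single bond, and so does C7-C8. The triple bond C6-C5 ends as a double bond. In `CC(C)(C)[C:4]1=[CH:7][C@H:8]2[CH:5]=[C:6](C#N)[C@@H:3]1C2`, the methylene group bridges C3 and C8.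

The drawing gives no energy. How high is the saddle point? How much does that number depend on the level at which it is counted? And what energy separates the two sides?

A sceptic asks first where the structures come from. The saddle point and the minima on both sides were optimised at B3LYP-D3(BJ)/def2-SVP in gas phase, and each other level here is a single point on those structures. Unless something else is named, barriers are counted from the separated molecules and given in electronic energy, in the gas phase, at B3LYP-D3(BJ)/def2-SVP. The step then carries an 8.8 kcal/mol barrier at B3LYP-D3(BJ)/def2-SVP in the gas phase, in electronic energy, above the separated molecules. What does a change of basis set give? The calculation finds an 11.8 kcal/mol barrier at B3LYP-D3(BJ)/def2-TZVP//B3LYP-D3(BJ)/def2-SVP in the gas phase, in electronic energy, above the separated molecules. Now a different functional, taken with two basis sets. One of them yields an 11.6 kcal/mol barrier at M06-2X/6-31G(d)//B3LYP-D3(BJ)/def2-SVP in the gas phase, in electronic energy, above the separated molecules. The other brings a 13.3 kcal/mol barrier at M06-2X/6-311+G(d,p)//B3LYP-D3(BJ)/def2-SVP in the gas phase, in electronic energy, above the separated molecules.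

What of the energy between the two sides? At the geometry's own level, the step has a reaction energy of -41.1 kcal/mol at B3LYP-D3(BJ)/def2-SVP in the gas phase, in electronic energy, between the separate, relaxed molecules of the two sides. The next level gives a reaction energy of -34.9 kcal/mol at B3LYP-D3(BJ)/def2-TZVP//B3LYP-D3(BJ)/def2-SVP in the gas phase, in electronic energy, between the separate, relaxed molecules of the two sides. Then comes a reaction energy of -44.7 kcal/mol at M06-2X/6-31G(d)//B3LYP-D3(BJ)/def2-SVP in the gas phase, in electronic energy, between the separate, relaxed molecules of the two sides. The remaining level gives a reaction energy of -40.4 kcal/mol at M06-2X/6-311+G(d,p)//B3LYP-D3(BJ)/def2-SVP in the gas phase, in electronic energy, between the separate, relaxed molecules of the two sides.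

How big is each difference in the barrier, taken level by level? With B3LYP-D3(BJ)/def2-SVP as the reference, B3LYP-D3(BJ)/def2-TZVP//B3LYP-D3(BJ)/def2-SVP gives a barrier, counted from the separated molecules, that is 3.0 kcal/mol higher, in electronic energy in the gas phase. For the next single point, with B3LYP-D3(BJ)/def2-SVP as the reference, M06-2X/6-31G(d)//B3LYP-D3(BJ)/def2-SVP gives a barrier, counted from the separated molecules, that is 2.8 kcal/mol higher, in electronic energy in the gas phase. And for the final one, with B3LYP-D3(BJ)/def2-SVP as the reference, M06-2X/6-311+G(d,p)//B3LYP-D3(BJ)/def2-SVP gives a barrier, counted from the separated molecules, that is 4.5 kcal/mol higher, in electronic energy in the gas phase.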